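`FC(F)(F)[C:4]([CH:8]=[CH2:3])=[O:9].C1C[CH:5]=[CH:2]O1`

Let us draw the ring of atoms in which the bonds change: C3, C8, C4, O9, C2 and C5. At the saddle point these six reacting atoms close a ring, and the approach is exo. The whole step is `FC(F)(F)[C:4]([CH:8]=[CH2:3])=[O:9].C1C[CH:5]=[CH:2]O1>>FC(F)(F)[C:4]1=[CH:8][CH2:3][C@@H:5]2CCO[C@@H:2]2[O:9]1`.

One partner is `FC(F)(F)[C:4]([CH:8]=[CH2:3])=[O:9]`. In it C4 carries the trifluoromethyl group and the oxygen O9, and C8 links C4 to the methylene end C3. The other partner is `C1C[CH:5]=[CH:2]O1`, a five-membered ring in which C2 sits beside the ring oxygen and C5 beside a methylene group.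

Two bonds form. C3-C5 forms between two carbons, and O9-C2 forms between the carbonyl oxygen and the carbon next to the ring oxygen. Around them the drawn bonds shift: C3-C8 drops to a single bond, C4-O9 drops to a single bond, C5-C2 drops to a single bond, and C8-C4 rises to a double bond. The product `FC(F)(F)[C:4]1=[CH:8][CH2:3][C@@H:5]2CCO[C@@H:2]2[O:9]1` has C2 held between two oxygens.

How high is the climb to this saddle point, and how does the number depend on the level we name with it? We fix our convention before any energy goes on the board: unless something else is named, an energy here is an electronic energy at B3LYP-D3(BJ)/def2-SVP in the gas phase, and a barrier is counted from the separated molecules. All geometries, saddle point and minima alike, come from B3LYP-D3(BJ)/def2-SVP, and every other level is a single point on them.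

At the geometry's own level we write a barrier of 6.6 kcal/mol in electronic energy above the separated molecules at B3LYP-D3(BJ)/def2-SVP in the gas phase. Beside it goes a reaction energy of -39.2 kcal/mol in electronic energy between the separate, relaxed molecules of the two sides at B3LYP-D3(BJ)/def2-SVP in the gas phase.

Now we keep the basis set and take the name without the dispersion term, which gives a barrier of 13.5 kcal/mol in electronic energy above the separated molecules at B3LYP/def2-SVP//B3LYP-D3(BJ)/def2-SVP in the gas phase. Set against B3LYP-D3(BJ)/def2-SVP, B3LYP/def2-SVP//B3LYP-D3(BJ)/def2-SVP raises the barrier, counted from the separated molecules, by 7.0 kcal/mol, both in electronic energy in the gas phase.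

Next on the board is the other small basis set, with a barrier of 13.5 kcal/mol in electronic energy above the separated molecules at B3LYP/6-31G(d)//B3LYP-D3(BJ)/def2-SVP in the gas phase. Set against B3LYP-D3(BJ)/def2-SVP, B3LYP/6-31G(d)//B3LYP-D3(BJ)/def2-SVP raises the barrier, counted from the separated molecules, by 7.0 kcal/mol, both in electronic energy in the gas phase.

Then we return to the geometry's own name with the other basis set, and the calculation finds a barrier of 9.8 kcal/mol in electronic energy above the separated molecules at B3LYP-D3(BJ)/def2-TZVP//B3LYP-D3(BJ)/def2-SVP in the gas phase. Set against B3LYP-D3(BJ)/def2-SVP, B3LYP-D3(BJ)/def2-TZVP//B3LYP-D3(BJ)/def2-SVP raises the barrier, counted from the separated molecules, by 3.3 kcal/mol, both in electronic energy in the gas phase.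

Two further names remain. For one of them, set against B3LYP-D3(BJ)/def2-SVP, M06-2X/6-31G(d)//B3LYP-D3(BJ)/def2-SVP raises the barrier, counted from the separated molecules, by 4.4 kcal/mol, both in electronic energy in the gas phase. For the other, set against B3LYP-D3(BJ)/def2-SVP, ωB97M-V/def2-TZVP//B3LYP-D3(BJ)/def2-SVP raises the barrier, counted from the separated molecules, by 7.4 kcal/mol, both in electronic energy in the gas phase.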